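The forecaster had before it only the drawn structures, the list of bonds that change, and the question of barrier and geometry; no computed energy, length or bond order was available to it. The reaction is `C[Si](C)(C)[C:7]#[N+:2][O-:9].C[C:6]1=[CH:1]C1>>C[Si](C)(C)[C:7]1=[N:2][O:9][C@@H:1]2C[C@:6]12C`. In it, partner A is `C[Si](C)(C)[C:7]#[N+:2][O-:9]`, which bears N2, C7 and O9, and partner B is `C[C:6]1=[CH:1]C1`, which bears C1 and C6. As drawn, the trimethylsilyl group stands on C7, the methyl group on C6, and C1 carries a hydrogen. C7-C6 forms and O9-C1 forms, so a five-membered ring closes onto the three-membered ring of partner B, and the product `C[C@:6]12C[C@H:1]1[O:9][N:2]=[C:7]2[Si](C)(C)C` holds the two rings fused along the bond between C6 and C1.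

From these structures the forecaster reasoned that turning the ring double bond into single bonds should set free a good deal of energy. It reasoned that the reaction should therefore lie strongly on the product side, and that the barrier should come out small for a cycloaddition. The silyl group was thought to hamper the approach to C7 only slightly. The forecaster argued that the carbon-carbon bond should be the more advanced of the two new bonds, and that the carbon-oxygen bond should trail it and remain clearly the longer. The forecaster concluded that a transition state before so stable a product should be early, with both new bonds still long. The complex of the two partners was thought to be only weakly bound, and the barrier was guessed from that reference.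

The geometry of the saddle point comes first. There the reacting atoms form a ring of five atoms, and along the path the bonds change in one stage. For the carbon-carbon contact, the optimised structure has a C7-C6 distance of 2.24 Å at the transition state, against a C7-C6 distance of 1.50 Å at the product end of the path. The blind forecast of 2.20 Å for C7-C6 at the transition state was 0.04 Å too short, which counts as a hit. The carbon-oxygen contact shows an O9-C1 distance of 2.28 Å, and it ends at an O9-C1 distance of 1.41 Å at the product end of the path. On this second length, the blind forecast of 2.50 Å for O9-C1 at the transition state was 0.22 Å too long.

How far the bonding has come is a separate question from distance, and it needs a definition: by bond order is meant the Wiberg bond order in the IAO basis, by charge the IAO charge, at B3LYP-D3(BJ)/def2-SVP. By this count C7-C6 has covered 28% of the way to its product bond order at the transition state, and O9-C1 has covered 23% of the way to its product bond order. Within the two partners the calculation finds a C7-N2 bond order of 2.14, an N2-O9 bond order of 1.42 and a C6-C1 bond order of 1.59. In summary of the new bonds, on average the two forming bonds stand at 25% of their change in bond order. As to the position of the saddle point along the path, the blind forecast that the transition state would be early holds: this is an early transition state.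

The energies remain, and a convention has to be fixed for them: the level is ωB97X-D/def2-TZVP//B3LYP-D3(BJ)/def2-SVP in the gas phase and the energies are given in electronic energy, unless something else is named; a barrier is counted from the complex of the two partners. The thermochemistry of the step comes out as a reaction energy of -50.0 kcal/mol in electronic energy between the minima at the two ends of the path at ωB97X-D/def2-TZVP//B3LYP-D3(BJ)/def2-SVP in the gas phase. A decomposition of the climb is available from the separated molecules: the 18.8 kcal/mol of electronic energy to distort partner A, the 8.0 kcal/mol of electronic energy to distort partner B and the electronic interaction energy of -14.3 kcal/mol between them add up to the barrier of 12.5 kcal/mol in electronic energy above the separated molecules at B3LYP-D3(BJ)/def2-SVP in the gas phase. Between the two partners, the electronic distortion energy of partner B at B3LYP-D3(BJ)/def2-SVP in the gas phase, 8.0 kcal/mol, is smaller than that of partner A, 18.8 kcal/mol. A continuum of acetonitrile has been tested as well: going from the gas phase to the SMD (solvation model based on density) continuum model of acetonitrile at B3LYP-D3(BJ)/def2-SVP, in electronic energy, moves the barrier, counted from the separated molecules, by 1.0 kcal/mol, which counts as about the same. For the quantity that was asked for, the result is a 22.6 kcal/mol barrier in electronic energy above the complex of the two partners at ωB97X-D/def2-TZVP//B3LYP-D3(BJ)/def2-SVP in the gas phase. The blind forecast of 9.0 kcal/mol for the barrier in electronic energy above the complex of the two partners at ωB97X-D/def2-TZVP//B3LYP-D3(BJ)/def2-SVP in the gas phase was 13.6 kcal/mol too low.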